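I start with what is drawn. The reactant is `OC[C@@H:4]([O:9][CH:8]=[CH2:1])[CH:3]=[CH2:5]`. C4 is a stereocentre. It carries a hydroxymethyl group, the ether oxygen O9 and the vinyl group made of C3 and C5. On the other side of O9 sits a second vinyl group, C8 and C1. Counting round, C1, C8, O9, C4, C3 and C5 make a chain of six atoms with two open ends.

Now the product, `OC/[CH:4]=[CH:3]/[CH2:5][CH2:1][CH:8]=[O:9]`. C1-C5 forms. O9-C4 breaks. C8-O9 rises to a double bond, and I get an aldehyde. C4-C3 rises to a double bond. C1-C8 drops to a single bond. C3-C5 drops to a single bond. The reacting atoms form a ring of six atoms at the transition state, in a chair shape.

What would one expect for the energies? The forecaster reasoned that the trade of an ether link and an alkene for a carbonyl group should release energy. It thought that the new alkene, carrying one substituent more than the old one, would add some stabilisation. The forecaster assumed that the hydroxymethyl group would matter little. For the barrier, the forecaster pictured a thermal shift of this type with an alkyl group at the allylic position, and it expected an uncorrected gas-phase value to sit toward the top of the usual range.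

I need a convention before any energy: the level is ωB97M-V/def2-TZVP//B3LYP-D3(BJ)/def2-SVP in the gas phase and the energies are given in electronic energy, unless something else is named; a barrier is counted from the reactant at its lowest located minimum. At the saddle point I find a barrier in electronic energy above the reactant at its lowest located minimum at ωB97M-V/def2-TZVP//B3LYP-D3(BJ)/def2-SVP in the gas phase that comes to 30.5 kcal/mol. On the climb, the blind forecast of 30.0 kcal/mol for the barrier in electronic energy above the reactant at its lowest located minimum at ωB97M-V/def2-TZVP//B3LYP-D3(BJ)/def2-SVP in the gas phase lies 0.5 kcal/mol under the calculated value and counts as a hit. The blind forecast of -19.0 kcal/mol for the reaction energy in electronic energy between the separate, relaxed molecules of the two sides at ωB97M-V/def2-TZVP//B3LYP-D3(BJ)/def2-SVP in the gas phase lies 3.9 kcal/mol under the calculated value.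

Next I keep the geometries and change the level. The barrier in electronic energy above the reactant at its lowest located minimum in the gas phase, always with the saddle point and the minima on both sides as optimised at B3LYP-D3(BJ)/def2-SVP, comes to 24.2 kcal/mol at B3LYP-D3(BJ)/def2-SVP, 24.3 kcal/mol at B3LYP/6-31G(d), 29.6 kcal/mol at ωB97X-D/6-311+G(d,p) and 30.5 kcal/mol at ωB97M-V/def2-TZVP. Taking the shifts one at a time, set against B3LYP-D3(BJ)/def2-SVP, B3LYP/6-31G(d)//B3LYP-D3(BJ)/def2-SVP moves the barrier, counted from the reactant at its lowest located minimum, by 0.1 kcal/mol, which counts as about the same, both in electronic energy in the gas phase. Then the range-separated one: set against B3LYP-D3(BJ)/def2-SVP, ωB97X-D/6-311+G(d,p)//B3LYP-D3(BJ)/def2-SVP raises the barrier, counted from the reactant at its lowest located minimum, by 5.4 kcal/mol, both in electronic energy in the gas phase.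

The medium is left. For toluene, going from the gas phase to the SMD (solvation model based on density) continuum model of toluene at B3LYP-D3(BJ)/def2-SVP, in electronic energy, moves the barrier, counted from the reactant at its lowest located minimum, by 0.9 kcal/mol, which counts as about the same. For acetonitrile, going from the gas phase to the SMD (solvation model based on density) continuum model of acetonitrile at B3LYP-D3(BJ)/def2-SVP, in electronic energy, moves the barrier, counted from the reactant at its lowest located minimum, by 0.8 kcal/mol, which counts as about the same.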